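Start with what the drawing shows. Drawn for the bromo member, the reaction is `O=c1o[cH:2][cH:7][cH:8][c:9]1C(F)(F)F.Br[C:6]#[CH:4]>>O=C1O[C@@H:2]2[CH:7]=[CH:8][C@@:9]1(C(F)(F)F)[CH:4]=[C:6]2Br`. The ring partner is `O=c1o[cH:2][cH:7][cH:8][c:9]1C(F)(F)F`, and it stays the same in both members. C2 is the carbon next to the ring oxygen, and C9 carries a trifluoromethyl group and stands next to the carbonyl carbon. The alkyne is `[CH:4]#[C:6]Br` in the bromo member and `[CH:4]#[C:6]C(F)(F)F` in the trifluoromethyl member. C4 carries a hydrogen in both, and C6 carries the group that varies. Two new bonds form, C9-C4 and C2-C6. The one change sits on C6, an atom that gains a bond, and the other end of that new bond is C2.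

From the structures the forecaster reasoned that the trifluoromethyl group on C9 would make the ring partner an electron-poor diene. Such a diene should pair worst with a strongly electron-poor alkyne. Bromine was expected to act as a balanced, polarizable group whose lone pairs could push density into the triple bond. A trifluoromethyl group on C6 should pull the alkyne in the same direction as the diene, and that mismatch should raise the barrier. That group should also add a cost of its own close to the forming C2-C6 bond. The forecaster expected the bromo member to have the lower barrier, and it guessed a figure for the gap as well.

Energies next: the level is ωB97M-V/def2-TZVP//B3LYP-D3(BJ)/def2-SVP in the gas phase and the energies are given in electronic energy, unless something else is named; a barrier is counted from the separated molecules. The blind forecast that the bromo member would have the lower barrier does not hold: the barrier in electronic energy above the separated molecules at ωB97M-V/def2-TZVP//B3LYP-D3(BJ)/def2-SVP in the gas phase for the trifluoromethyl member, 18.9 kcal/mol, is lower than that for the bromo member, 22.5 kcal/mol. The barrier in electronic energy above the separated molecules at ωB97M-V/def2-TZVP//B3LYP-D3(BJ)/def2-SVP in the gas phase of the bromo member lies 3.6 kcal/mol above that of the trifluoromethyl member. As for the size of that gap, the blind forecast of 2.0 kcal/mol for the gap by which the bromo member would lie below the other, both barriers taken in electronic energy above the separated molecules at ωB97M-V/def2-TZVP//B3LYP-D3(BJ)/def2-SVP in the gas phase, came out 5.6 kcal/mol too large.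

Next come the two transition states, with the new bond at C6 as the one to ask about. By bond order is meant the Wiberg bond order in the IAO basis, at B3LYP-D3(BJ)/def2-SVP. Take the trifluoromethyl member, with its group on C6. C9-C4 at the transition state of the trifluoromethyl member, 2.28 Å, is longer than C2-C6, 2.18 Å. C2-C6 and C9-C4 are about equally far along at the transition state of the trifluoromethyl member. The bromo member has its bromine on that same carbon. C9-C4 at the transition state of the bromo member, 2.31 Å, is longer than C2-C6, 2.19 Å. At the transition state of the bromo member, C2-C6 and C9-C4 are about equally far along. Side by side, the two members are about the same in the C9-C4 distance, the C2-C6 distance, the share of its change in bond order that C9-C4 has made and the share of its change in bond order that C2-C6 has made, all at the transition state. As for the place of the saddle point on the path, the transition state is early in both members.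

At the end of the step, the reaction energy in electronic energy between the separate, relaxed molecules of the two sides at ωB97M-V/def2-TZVP//B3LYP-D3(BJ)/def2-SVP in the gas phase for the trifluoromethyl member, -45.9 kcal/mol, and that for the bromo member, -45.0 kcal/mol, are about the same. Last come the barriers at the level used for the geometries. The barrier in electronic energy above the separated molecules at B3LYP-D3(BJ)/def2-SVP in the gas phase for the bromo member, 17.7 kcal/mol, is higher than that for the trifluoromethyl member, 14.3 kcal/mol.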